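Both paths start from the same two molecules and make the same two bonds, and a sceptic begins by asking what is left to tell them apart. The reaction as drawn is `C1C[C:3](=[CH2:5])[C:6]1=[CH2:9].C[CH:1]=[S:4]>>C[C@H:1]1[CH2:9][C:6]2=[C:3](CC2)[CH2:5][S:4]1`.

The diene `C1C[C:3](=[CH2:5])[C:6]1=[CH2:9]` carries two methylene ends on a four-membered ring: C5 is bonded to C3, and C9 is bonded to C6. The dienophile `C[CH:1]=[S:4]` brings the carbon-sulfur double bond between C1 and S4, and C1 also bears the methyl group. What must change can be read off the drawing. C9-C1 forms. C5-S4 forms. C6-C3 rises to a double bond, C9-C6 drops to a single bond, C3-C5 drops to a single bond, and C1-S4 drops to a single bond. The ring closed in the product has six atoms: C1, C9, C6, C3, C5 and S4.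

With the bonds the same, the fork lies in a name: endo or exo, with the methyl group as the reference group. The endo path ends in `C[C@H:1]1[CH2:9][C:6]2=[C:3](CC2)[CH2:5][S:4]1` and the exo path in `C[C@@H:1]1[CH2:9][C:6]2=[C:3](CC2)[CH2:5][S:4]1`, two drawings that are mirror images, but the hand drawn is arbitrary, since each path gives both enantiomers.

What, then, has to be known? How far apart are the reacting atoms at each transition state? How far have the new bonds come? How high is each barrier, and does anything separate the two paths at all?

Take the endo path. Its optimised structure has 2.21 Å for C9-C1 and 2.60 Å for C5-S4 at the endo transition state. And the exo path? Its saddle point shows 2.25 Å for C9-C1 and 2.52 Å for C5-S4 at the exo transition state.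

A distance gives no direct measure of how much of a bond has formed, and that question calls for bond orders: bond orders are Wiberg bond orders in the IAO basis, at B3LYP-D3(BJ)/def2-SVP. For the exo path the calculation is direct: At the exo transition state, C9-C1 and C5-S4 are about equally far along. Set side by side, the two paths are about the same in the share of its change in bond order that C9-C1 has made and the share of its change in bond order that C5-S4 has made, all at the transition state. Where do these saddle points stand on the way from the reactants to the product? The transition state is early in both paths.

Now the height of each barrier, and first the terms of the count: the level is ωB97M-V/def2-TZVP//B3LYP-D3(BJ)/def2-SVP in the gas phase, the energies are given in electronic energy and a barrier is counted from the separated molecules, unless something else is named. What does each path come to? In the calculation, the barrier in electronic energy above the separated molecules at ωB97M-V/def2-TZVP//B3LYP-D3(BJ)/def2-SVP in the gas phase on the endo path, 9.8 kcal/mol, and that on the exo path, 10.0 kcal/mol, are about the same. Is there a gap to speak of? The barrier in electronic energy above the separated molecules at ωB97M-V/def2-TZVP//B3LYP-D3(BJ)/def2-SVP in the gas phase of the exo path and that of the endo path lie 0.2 kcal/mol apart, which counts as about the same. And the verdict? The endo path and the exo path lie too close to name a winner.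

Do the two saddle points differ in their geometry all the same? Each new bond has to be checked alone. For the new carbon-carbon bond, C9-C1 at the exo transition state, 2.25 Å, is longer than that bond at the endo transition state, 2.21 Å. For the new carbon-sulfur bond, C5-S4 at the exo transition state, 2.52 Å, is shorter than that bond at the endo transition state, 2.60 Å.

The far end of the two paths deserves the same check: the reaction energy in electronic energy between the separate, relaxed molecules of the two sides at ωB97M-V/def2-TZVP//B3LYP-D3(BJ)/def2-SVP in the gas phase on the endo path, -43.5 kcal/mol, and that on the exo path, -43.5 kcal/mol, are about the same. One test remains, with the method that produced the geometries: the barrier in electronic energy above the separated molecules at B3LYP-D3(BJ)/def2-SVP in the gas phase on the endo path, 3.2 kcal/mol, and that on the exo path, 3.4 kcal/mol, are about the same.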